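`C[N+:2](C)([O-:5])[C:7]1(CC#N)CC[CH2:9]1`

The nitrogen N2 carries a formal positive charge, two methyl groups and the oxygen O5, which carries a formal negative charge. The molecule holds a four-membered ring of carbon atoms. N2 is bonded to C7, one atom of that ring. C7 also bears a cyanomethyl group, a methylene carbon with a cyano group on it. Next to C7 in the ring stands C9, a methylene carbon, and H9 is one of its two hydrogens. Two further methylene carbons close the ring.

Drawn as a reaction, this is `C[N+:2](C)([O-:5])[C:7]1(CC#N)CC[CH2:9]1>>C[N:2](C)[OH:5].N#CC[C:7]1=[CH:9]CC1`. The step drawn here, read from left to right, is a Cope elimination.

One molecule gives two. H9-O5 forms. H9-C9 breaks, and C7-N2 breaks. On the right, O5 holds the former H9 and stays on N2, and N2 keeps its two methyl groups. C9-C7 rises to a double bond inside the ring, and the cyanomethyl group stays on C7.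

Now to the path itself. The atoms to watch are H9, O5 and C9, along with C7 and N2. By bond order is meant the Wiberg bond order in the IAO basis. Unless something else is named, an energy here is an electronic energy at B3LYP-D3(BJ)/def2-SVP in the gas phase and a barrier is counted from the minimum at the reactant end of the path. At 2% of the stretch of the path in which the bonds change, the electronic energy at B3LYP-D3(BJ)/def2-SVP in the gas phase is 8.7 kcal/mol above the minimum at the reactant end of the path, with H9-O5 at 1.97 Å (bond order 0.05), H9-C9 at 1.10 Å (0.89), C7-N2 at 1.68 Å (0.78).

Where does the transition state lie? The transition state is reached at 55% of the stretch of the path in which the bonds change.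

How high is it? The calculation gives a barrier that comes to 20.9 kcal/mol in electronic energy above the minimum at the reactant end of the path at B3LYP-D3(BJ)/def2-SVP in the gas phase. Beside it stands a barrier that comes to 30.8 kcal/mol in electronic energy above the minimum at the reactant end of the path at ωB97M-V/def2-TZVP//B3LYP-D3(BJ)/def2-SVP in the gas phase.

Which lengths and bond orders do H9-O5, H9-C9 and C7-N2 have at that point? At 55% of the stretch of the path in which the bonds change, the electronic energy at B3LYP-D3(BJ)/def2-SVP in the gas phase is 20.9 kcal/mol above the minimum at the reactant end of the path, with H9-O5 at 1.28 Å (bond order 0.40), H9-C9 at 1.31 Å (0.49), C7-N2 at 2.19 Å (0.35).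

Is that transition state early, central or late? Early or late is judged here by the bond orders: on average the three forming and breaking bonds have come 52% of their way at the transition state (early under 40%, late over 60%), which makes it central; the place on the way, in per cent of the stretch, is a second measure.

Do the two bonds at H9 change in sequence or in one motion? Along the path H9-C9 and H9-O5 change together.

And which of those two has come further at the transition state? At the transition state, H9-C9 and H9-O5 are about equally far along.

Where on the stretch do C7-N2 and H9-O5 each reach the middle of their change? C7-N2 reaches half of its change at 48% of the stretch of the path in which the bonds change, and H9-O5 reaches half of its change at 55% of that stretch.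

Look once more at H9-O5, H9-C9 and C7-N2. At 97% of the stretch of the path in which the bonds change, the electronic energy at B3LYP-D3(BJ)/def2-SVP in the gas phase is 7.1 kcal/mol above the minimum at the reactant end of the path, with H9-O5 at 0.99 Å (bond order 0.79), H9-C9 at 1.91 Å (0.07), C7-N2 at 2.53 Å (0.08). At 97% of that stretch the path is not yet at its end: the energy there lies 5.7 kcal/mol above the minimum at the product end of the path. The step comes with a reaction energy of 1.4 kcal/mol in electronic energy between the minima at the two ends of the path at B3LYP-D3(BJ)/def2-SVP in the gas phase.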